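`C[C:6](C)=[S+:2][O-:7].CO/[CH:8]=[CH:4]/C=O>>CO[C@H:8]1[O:7][S:2][C:6](C)(C)[C@@H:4]1C=O`

`C[C:6](C)=[S+:2][O-:7].CC/[CH:8]=[CH:4]/C=O>>CC[C@@H:8]1[O:7][S:2][C:6](C)(C)[C@H:4]1C=O`

The two reactions shown share their class: either one, taken from left to right as drawn, is a 1,3-dipolar cycloaddition of a sulfine (a thiocarbonyl oxide) to an alkene.

The single change between the two drawings is one group on C8: the methoxy member has a methoxy group there, the ethyl member an ethyl group. On the left-hand side of each reaction stand two separate molecules. One is the sulfine, the same in both: C6 carries two methyl groups and a double bond to S2, S2 carries a positive charge and O7 a negative one. The other is an alkene with a double bond between C4 and C8 and a formyl group on C4. On the right-hand side stands one molecule, a five-membered ring running C8, O7, S2, C6, C4 and back to C8. Two bonds form that the left-hand side lacks: C6-C4 and O7-C8. C6-S2 drops to a single bond, C4-C8 drops to a single bond, and the two charges are gone. The methoxy group and the ethyl group sit directly on an atom whose bonds change: on the left-hand side on C8 as an alkene carbon, on the right-hand side on C8 as a ring carbon bonded to O7 and C4.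

A reaction energy is, for both members, the difference between the separate, relaxed molecules of the two sides, left-hand side subtracted from right-hand side; at neither level is a structure relaxed again: reactants and products stand as optimised at B3LYP-D3(BJ)/def2-SVP; only the level changes; the reaction energies stay electronic and in the gas phase; lower means further towards the negative; at 1.0 kcal/mol or less apart, two reaction energies are too close to call.

The methoxy member's reaction energy at B3LYP/def2-SVP amounts to -24.7 kcal/mol, the ethyl member's to -23.6 kcal/mol; the methoxy member's reaction energy is the lower of the two, by 1.1 kcal/mol.

The methoxy member has a reaction energy of -33.5 kcal/mol at B3LYP-D3(BJ)/def2-SVP, the ethyl member one of -33.9 kcal/mol: a difference of 0.4 kcal/mol, too close to call.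

The ethyl member's reaction energy less the methoxy member's equals the energy of an exchange on paper, in which the ethyl member's reaction runs forwards and the methoxy member's backwards.

The shifts from B3LYP/def2-SVP to B3LYP-D3(BJ)/def2-SVP are -8.8 kcal/mol (the methoxy member) and -10.3 kcal/mol (the ethyl member); the difference between the two changes by 1.5 kcal/mol, from +1.1 kcal/mol to -0.4 kcal/mol.

For 480 pairs from 376 reactions of the class, 0.5 kcal/mol is the median size of a difference's change, 9.4 kcal/mol that of a reaction energy's shift; in eight pairs out of ten the change is 1.2 kcal/mol or less; for the 372 pairs that can be ranked at B3LYP/def2-SVP, the ranking at B3LYP-D3(BJ)/def2-SVP is the same in 347, reversed in none and too close to call in 25; this pair is part of that count.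

For a pair of the class that was not counted, the difference at B3LYP/def2-SVP is kept as the estimate at B3LYP-D3(BJ)/def2-SVP, with 1.2 kcal/mol either way covering eight cases out of ten; in 347 of the 372 ranked pairs the lower member stays the same; single reaction energies are shifted at least twice as much, 9.4 kcal/mol against 0.5 kcal/mol in the median; the counts compare one setting with the other and give no verdict on either level.

This pair: a change of 1.5 kcal/mol in the difference, outside the 1.2 kcal/mol that covers eight pairs in ten; the ranking that can be given at B3LYP/def2-SVP, with the methoxy member lower, is too close to call at B3LYP-D3(BJ)/def2-SVP.

How often such an estimate holds was counted on some computed cases of the class; for further cases it may hold less often.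

The def2-SVP basis is too small for the bonds of oxidised sulfur. With the geometries unchanged, a better level, ωB97M-V/def2-TZVP, gives reaction energies of -28.0 kcal/mol for the methoxy member and -27.8 kcal/mol for the ethyl member.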